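`Fc1ccc([N:6]=[N+:2]=[N-:3])cc1.C[C:4]#[CH:9]>>C[c:4]1[n:6](-c2ccc(F)cc2)[n:2][n:3][cH:9]1`

`Fc1c(F)c(F)c([N:6]=[N+:2]=[N-:3])c(F)c1F.C[C:4]#[CH:9]>>C[c:4]1[n:6](-c2c(F)c(F)c(F)c(F)c2F)[n:2][n:3][cH:9]1`

As drawn, from left to right, either reaction is a 1,3-dipolar cycloaddition of an azide to an alkyne.

In both reactions the partner of the azide is the same molecule, propyne, `[CH:9]#[C:4]C`: a three-carbon alkyne whose triple bond joins C4, which carries the methyl group, to C9, which carries a hydrogen. The azide unit is also common to both, a chain of three nitrogens, N6, N2 and N3, with N6 bonded to an aryl ring, a formal positive charge on N2 and a formal negative charge on N3. The 4-fluorophenyl member and the pentafluorophenyl member form the same two bonds: N6-C4 at one end of the chain and N3-C9 at the other. No bond breaks in either reaction: N6, N2 and N3 remain a connected chain, and C4 remains bonded to C9. The one group changed is the aryl group on N6, an atom that gains a bond. In the 4-fluorophenyl member this ring has a single fluorine, on the carbon opposite the one bonded to N6. In the pentafluorophenyl member each of the five other ring carbons bears a fluorine, including the two next to the carbon bonded to N6. Each product is a five-membered triazole ring of N6, N2, N3, C9 and C4, with the aryl group on N6, the methyl group on C4 and the hydrogen on C9.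

Gaps of 1.0 kcal/mol or less are left uncalled; electronic energy and the gas phase apply to every barrier here; for either member a barrier is the height above the separated molecules; no structure is optimised anew for either level: the geometries are those of B3LYP-D3(BJ)/def2-SVP.

At M06-2X/def2-TZVP the barrier is 22.8 kcal/mol for the 4-fluorophenyl member and 20.8 kcal/mol for the pentafluorophenyl member; between the two lies a gap of 2.0 kcal/mol, the pentafluorophenyl member being the lower.

At ωB97M-V/def2-TZVP one finds a barrier of 20.3 kcal/mol for the 4-fluorophenyl member and of 17.9 kcal/mol for the pentafluorophenyl member: the pentafluorophenyl member has the lower barrier, by 2.4 kcal/mol.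

The 4-fluorophenyl member's barrier moves by -2.5 kcal/mol from M06-2X/def2-TZVP to ωB97M-V/def2-TZVP, the pentafluorophenyl member's by -2.9 kcal/mol: the gap (the pentafluorophenyl member's barrier less the 4-fluorophenyl member's) goes from -2.0 kcal/mol to -2.4 kcal/mol and so moves by 0.4 kcal/mol.

For the 510 pairs counted in this class, which 385 reactions make up, barriers move by 2.6 kcal/mol in the median, gaps by 0.1 kcal/mol, each taken without its sign; in eight of ten pairs the gap moves by 0.3 kcal/mol at most; the order that is called at M06-2X/def2-TZVP, in 275 pairs, stands at ωB97M-V/def2-TZVP in 258, is turned round in none and is too close to call in 17; this pair is among those counted.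

For a further pair of this class, the gap at M06-2X/def2-TZVP stands for the gap at ωB97M-V/def2-TZVP, give or take 0.3 kcal/mol in eight cases of ten; against a gap's 0.1 kcal/mol, a barrier's own median move is 2.6 kcal/mol: twice as much or more; none of these numbers says how accurate either level is.

This pair's gap moves by 0.4 kcal/mol, beyond the allowance of 0.3 kcal/mol; the pentafluorophenyl member has the lower barrier at M06-2X/def2-TZVP and at ωB97M-V/def2-TZVP alike: the order holds.

How often such an estimate holds was counted on some computed cases of the class; for further cases it may hold less often.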